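`CC[C:1](=[O:3])/[CH:6]=[C:7](/C)[O:9][C:8](=O)c1ccc(Br)cc1`

C1 carries an ethyl group and a double bond to O3. Next to it stands C6, a carbon with one hydrogen, joined by a double bond to C7. C7 bears a methyl group and the oxygen O9, and O9 is joined in turn to C8, the carbonyl carbon of a bromobenzoyl group. The reaction as drawn is `CC[C:1](=[O:3])/[CH:6]=[C:7](/C)[O:9][C:8](=O)c1ccc(Br)cc1>>CC/[C:1]([O:3][C:8](=O)c1ccc(Br)cc1)=[CH:6]/[C:7](C)=[O:9]`. As drawn, from left to right, this step is a 1,5-shift of an acyl group between the two oxygens of an enol ester of a 1,3-dicarbonyl compound. O3-C8 forms and O9-C8 breaks. C1-C6 rises to a double bond, C7-O9 rises to a double bond, O3-C1 drops to a single bond, and C6-C7 drops to a single bond. In the drawn product C8 sits on O3, the ethyl group stays on C1 and the methyl group stays on C7.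

The forecaster reasoned that the two sides would differ only in whether the ethyl or the methyl side held the free ketone, so the transition state should lie roughly midway between the two minima. The forecaster pictured O3 as a nucleophile and C8 as a carbon made more electrophilic by the bromoaryl ring. It concluded that O3-C8 should form ahead of the loosening of O9-C8. The forecaster assumed that the ring could hold no tetrahedral intermediate as a minimum, so the path should run in one continuous stage. The forecaster argued that the barrier would have to pay for lost conjugation at O9 and a tetracoordinate acyl carbon at C8, and that the electron-poor aryl ring would trim that cost slightly.

The level is B3LYP-D3(BJ)/def2-SVP in the gas phase and the energies are given in electronic energy, unless something else is named; a barrier is counted from the minimum at the reactant end of the path. By bond order is meant the Wiberg bond order in the IAO basis.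

The two bonds to watch along the path are O3-C8 and O9-C8. In the calculation, at 3% of the stretch of the path in which the bonds change the electronic energy at B3LYP-D3(BJ)/def2-SVP in the gas phase is 4.6 kcal/mol above the minimum at the reactant end of the path, with O3-C8 at 2.35 Å (bond order 0.06), O9-C8 at 1.41 Å (0.91).

Where does the transition state lie? The transition state comes at 52% of the stretch of the path in which the bonds change. The blind forecast that the transition state would be central holds: judged by how far the bond changes have come, the transition state is central.

Do O3-C8 and O9-C8 change together or one after the other? O3-C8 reaches half of its change at 51% of the stretch of the path in which the bonds change, and O9-C8 reaches half of its change at 52% of that stretch. The blind forecast that O3-C8 would change before O9-C8 along the path does not hold: along the path O3-C8 and O9-C8 change together.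

Attention returns to C8 and its bonds to O3 and O9. Along the computed path, at 51% of the stretch of the path in which the bonds change the electronic energy at B3LYP-D3(BJ)/def2-SVP in the gas phase is 15.3 kcal/mol above the minimum at the reactant end of the path, with O3-C8 at 1.73 Å (bond order 0.48), O9-C8 at 1.70 Å (0.52). The point at 51% of that stretch is not the path's end: its energy stands 14.8 kcal/mol above the minimum at the product end of the path. Next comes a reaction energy in electronic energy between the minima at the two ends of the path at B3LYP-D3(BJ)/def2-SVP in the gas phase that comes to 0.5 kcal/mol.

How high is the barrier? The calculation arrives at a barrier in electronic energy above the minimum at the reactant end of the path at B3LYP-D3(BJ)/def2-SVP in the gas phase that comes to 15.3 kcal/mol. Beside it stands a barrier in electronic energy above the minimum at the reactant end of the path at ωB97M-V/def2-TZVP//B3LYP-D3(BJ)/def2-SVP in the gas phase that comes to 16.1 kcal/mol. The blind forecast of 28.0 kcal/mol for the barrier in electronic energy above the minimum at the reactant end of the path at B3LYP-D3(BJ)/def2-SVP in the gas phase was 12.7 kcal/mol too high.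

And the number of stages? The blind forecast that the path would run in one stage holds: the path has a single stage.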